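Read the starting material `c1cc(/[CH:9]=[CH:1]/[O:7][CH2:3][CH:5]=[CH2:4])ccn1` from the pyridine end. The ring carbon opposite the nitrogen carries C9, and C9 is double-bonded to C1. C1 bears the ether oxygen O7, and O7 is tied through the methylene C3 to the vinyl pair C5 and C4, with C4 as the open methylene end. So this is an allyl vinyl ether with a pyridyl group on the far carbon of the vinyl part.

The product `c1cc([C@@H:9]([CH2:4][CH:5]=[CH2:3])[CH:1]=[O:7])ccn1` shows what has to happen. C9-C4 forms, and O7-C3 breaks. C1-O7 rises to a double bond and gives the aldehyde, while C9-C1 drops to a single bond. In the allyl part C3-C5 rises to a double bond and C5-C4 drops to a single bond, so the allyl group ends up attached through its other end. C9 turns into a stereocentre that holds the pyridyl ring, the formyl group and the new allyl chain.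

At the saddle point the reacting atoms form a ring of six, C9, C1, O7, C3, C5 and C4, and the optimised structure has it as a boat. That saddle point and the minima on both sides were optimised at B3LYP-D3(BJ)/def2-SVP; the other levels are single points on those structures.

What a bench chemist wants to know is plain. How high is the barrier, and how far does the number depend on the level that is quoted with it? A convention comes before any energy: barriers are counted from the reactant at its lowest located minimum; unless something else is named they are given in electronic energy, in the gas phase, at B3LYP-D3(BJ)/def2-SVP.

Start with the shifts, taking the level of like name ahead of the other one. According to the calculation, in electronic energy in the gas phase, the change from B3LYP-D3(BJ)/def2-SVP to B3LYP/def2-SVP//B3LYP-D3(BJ)/def2-SVP raises the barrier, counted from the reactant at its lowest located minimum, by 2.7 kcal/mol. For the remaining level, in electronic energy in the gas phase, the change from B3LYP-D3(BJ)/def2-SVP to ωB97X-D/6-311+G(d,p)//B3LYP-D3(BJ)/def2-SVP raises the barrier, counted from the reactant at its lowest located minimum, by 4.8 kcal/mol.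

Now the barriers themselves, for this one boat saddle point: keeping the structures of the saddle point and of the minima on both sides as B3LYP-D3(BJ)/def2-SVP gave them, the barrier in electronic energy above the reactant at its lowest located minimum in the gas phase is 29.9 kcal/mol at B3LYP-D3(BJ)/def2-SVP, 32.7 kcal/mol at B3LYP/def2-SVP and 34.7 kcal/mol at ωB97X-D/6-311+G(d,p).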